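Here is the step on the board, as we have drawn it: `O=C(C1CC1)[C@H](c1ccccc1F)[N:2]1CC[C@@H]2C(=CC(=O)[S@+]2[O-])C1.c1(F)ccc([CH2:6][Br:3])cc1>>O=C(C1CC1)[C@H](c1ccccc1F)[N@@+:2]1([CH2:6]c2ccc(F)cc2)CC[C@@H]2C(=CC(=O)[S@+]2[O-])C1.[Br-:3]`. Let us look at the nitrogen, N2. It bears no hydrogen and carries three carbons: two ring methylene groups and a methine carbon that holds a cyclopropyl ketone and a phenyl ring with fluorine in the ortho position. Its partner atom, C6, is a methylene carbon that holds Br3 and a phenyl ring with fluorine para to C6. Further out in the substrate, a six-membered ring is fused to a five-membered ring, and that second ring holds a carbonyl group, a carbon-carbon double bond and a sulfur with a formal positive charge, bonded to an oxygen with a formal negative charge. On the right of the arrow, N2 carries four carbons and a formal positive charge, and bromide stands apart with a negative charge. The bond N2-C6 forms, and C6-Br3 breaks. The change drawn is a displacement of halide from an alkyl halide by a tertiary amine.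

So we have some questions for the board. What do the two changing bonds look like at the transition state? Which partner gives electrons to the other? How high is the climb?

A word on terms: GFN2-xTB gave charges and Wiberg bond orders. For scale, the bond that has to break has C6-Br3 measuring 1.97 Å at the path's reactant end, and the new bond has N2-C6 measuring 1.54 Å at the path's product end. The saddle point shows 1.98 Å for N2-C6 and 2.67 Å for C6-Br3 at the transition state. How much bonding do we find in each of the two there? We read N2-C6 with a bond order of 0.38 and C6-Br3 with a bond order of 0.40.

Now the partners, and the flow of electrons between them. The substrate has given up charge at the transition state, and the fluorobenzyl bromide has taken up charge at the transition state.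

That leaves the height of the climb. The source of both energies and geometries is OrbMol v2, a neural network potential. Here, the measure is gas-phase free energy (low modes after Grimme, 298 K, 1 atm), from the partners' complex, if nothing else is said. For this step the calculation returns a barrier of 34.8 kcal/mol. The path was followed from a single initial conformer. The potential was trained to match ωB97M-V in def2-TZVPD.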